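`COc1cc[n:8]cc1.c1ccc([CH2:2][F:4])cc1`

Student: What happens, atom by atom, when the ring nitrogen N8 meets the carbon C2 that carries the fluorine, and how high is the climb?

Tutor: Start with what is drawn. N8 sits in a six-membered ring, and the ring carbon across from it bears a methoxy group. C2 is a methylene carbon that carries F4 and a phenyl ring. The whole step reads `COc1cc[n:8]cc1.c1ccc([CH2:2][F:4])cc1>>COc1cc[n+:8]([CH2:2]c2ccccc2)cc1.[F-:4]`. N8-C2 forms and C2-F4 breaks. On the right-hand side N8 bears a positive formal charge, and F4 stands alone as fluoride with a negative one. The methoxy group and the phenyl ring keep their places on the drawn structures.

As drawn, from left to right, this step is a Menshutkin-type alkylation of an azine at nitrogen by an alkyl halide.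

Now take the structures alone, as a forecaster did. The forecaster pictured N8 attacking C2 from the side opposite F4, and it expected one concerted stage. It reasoned that a benzylic cation would be too unstable to appear as an intermediate. The forecaster reasoned that the methoxy group would make N8 a better nucleophile and that the phenyl ring should help at C2. It expected the strong carbon-fluorine bond to count against both, and it guessed a barrier from that balance. Fluoride was thought to be a poor leaving group, so the transition state should lie late. The forecaster assumed that the breaking bond would lengthen sooner than the forming bond shortens, and it expected C2-F4 to change first.

Now to the path itself. What follows is electronic energy at B3LYP-D3(BJ)/ma-def2-SVP (with p functions on hydrogen) in a conductor-like polarizable continuum model of acetonitrile wherever nothing else is named, with each barrier counted from the complex of the two partners; the geometries were optimised in that medium too. Bond orders are Wiberg bond orders in the IAO basis.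

The atoms to watch are N8, C2 and F4: at 2% of the stretch of the path in which the bonds change the electronic energy at B3LYP-D3(BJ)/ma-def2-SVP (with p functions on hydrogen) in a conductor-like polarizable continuum model of acetonitrile is 11.2 kcal/mol above the complex of the two partners, with N8-C2 at 2.48 Å (bond order 0.05), C2-F4 at 1.45 Å (0.77).

Where does the transition state lie? The transition state comes at 47% of the stretch of the path in which the bonds change.

How high is that saddle? The calculation gives a barrier of 31.7 kcal/mol in electronic energy above the complex of the two partners at ωB97M-V/def2-TZVP//B3LYP-D3(BJ)/ma-def2-SVP (with p functions on hydrogen) in a conductor-like polarizable continuum model of acetonitrile. The path itself has a barrier of 24.5 kcal/mol in electronic energy above the complex of the two partners at B3LYP-D3(BJ)/ma-def2-SVP (with p functions on hydrogen) in a conductor-like polarizable continuum model of acetonitrile. The blind forecast of 30.0 kcal/mol for the barrier in electronic energy above the complex of the two partners at B3LYP-D3(BJ)/ma-def2-SVP (with p functions on hydrogen) in a conductor-like polarizable continuum model of acetonitrile came out 5.5 kcal/mol too high.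

And its position by bond order? The blind forecast that the transition state would be late does not hold: the two forming and breaking bonds have made 50% of their change in bond order at the transition state, on average: by that measure (under 40% early, over 60% late) it is central; where it lies on the way, in per cent of the stretch, is another measure.

Do N8-C2 and C2-F4 change together or one after the other? The blind forecast that C2-F4 would change before N8-C2 along the path holds: along the path N8-C2 lags behind C2-F4. C2-F4 is half changed at 40% of the stretch of the path in which the bonds change, and N8-C2 is half changed at 56% of that stretch. C2-F4 is further along than N8-C2 at the transition state.

And the shape of the whole path? The blind forecast that the path would run in one stage holds: the path runs in one stage.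

Back to N8-C2 and C2-F4 once more: at 49% of the stretch of the path in which the bonds change the electronic energy at B3LYP-D3(BJ)/ma-def2-SVP (with p functions on hydrogen) in a conductor-like polarizable continuum model of acetonitrile is 24.5 kcal/mol above the complex of the two partners, with N8-C2 at 2.06 Å (bond order 0.39), C2-F4 at 1.97 Å (0.31).

At 49% of that stretch the path is not yet at its end: the energy there lies 30.5 kcal/mol above the minimum at the product end of the path. The step has a reaction energy of -6.0 kcal/mol in electronic energy between the minima at the two ends of the path at B3LYP-D3(BJ)/ma-def2-SVP (with p functions on hydrogen) in a conductor-like polarizable continuum model of acetonitrile.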